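A: Look at `O=[C:7]1[CH2:3][C:9](Br)=[CH:6][C@@H:1](c2ccccc2)[O:8]1` as drawn. The ring has six atoms and is a lactone. C1 carries the phenyl group and one hydrogen, and it is bonded to the ring oxygen O8. C7 is the carbonyl carbon, joined to O8 and to the methylene carbon C3. C3 is bonded to C9, which bears the bromine. C9 is double-bonded to C6, and C6 carries one hydrogen and closes the chain back to C1.

B: Which bonds must change if carbon dioxide leaves?

A: C3-C7 breaks and C1-O8 breaks. O8-C7 rises to a double bond, and C3-C9 and C6-C1 each rise to a double bond. C9-C6 drops to a single bond. Carbon dioxide takes C7 with its two oxygens. The other fragment keeps the chain of C3, C9, C6 and C1, with the bromine on C9, the phenyl group on C1 and a methylene end at C3.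

B: So the two paths share every bond change?

A: Every one. They part at the geometry of the new C6-C1 double bond. The E-alkene path is `O=[C:7]1[CH2:3][C:9](Br)=[CH:6][C@@H:1](c2ccccc2)[O:8]1>>O=[C:7]=[O:8].Br[C:9](=[CH2:3])/[CH:6]=[CH:1]/c1ccccc1`, and it gives `C=C(Br)/C=C/c1ccccc1`. The Z-alkene path is `O=[C:7]1[CH2:3][C:9](Br)=[CH:6][C@@H:1](c2ccccc2)[O:8]1>>O=[C:7]=[O:8].Br[C:9](=[CH2:3])/[CH:6]=[CH:1]\c1ccccc1`, and it gives `C=C(Br)/C=C\c1ccccc1`.

B: What would one expect from the structures alone?

A: The forecaster reasoned that the bromine and the carbonyl group would act alike on both paths. It pictured the phenyl group pointing outward on the E-alkene path. It pictured the same group leaning inward on the Z-alkene path, and mistakenly took that to be toward the bromine on C9, though in this ring an inward group faces the methylene carbon C3. The forecaster thought that this inward placement would carry a penalty already at the transition state. It thought that the phenyl group would also lie flat against the forming double bond only in the outward placement. The forecaster expected that the E-alkene path would have the lower barrier, and it guessed a definite size for the gap.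

B: Now the barriers.

A: Unless something else is named, an energy here is an electronic energy at ωB97M-V/def2-TZVP on geometries from B3LYP-D3(BJ)/def2-SVP in the gas phase, and a barrier is counted from the reactant at its lowest located minimum. The blind forecast that the E-alkene path would have the lower barrier holds: the barrier in electronic energy above the reactant at its lowest located minimum at ωB97M-V/def2-TZVP//B3LYP-D3(BJ)/def2-SVP in the gas phase on the Z-alkene path, 44.8 kcal/mol, is higher than that on the E-alkene path, 37.6 kcal/mol.

B: And the size of the gap?

A: The blind forecast of 4.0 kcal/mol for the gap by which the E-alkene path would lie below the other, both barriers taken in electronic energy above the reactant at its lowest located minimum at ωB97M-V/def2-TZVP//B3LYP-D3(BJ)/def2-SVP in the gas phase, came out 3.2 kcal/mol too small.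

B: Put the two paths side by side for me.

A: The barrier in electronic energy above the reactant at its lowest located minimum at ωB97M-V/def2-TZVP//B3LYP-D3(BJ)/def2-SVP in the gas phase of the Z-alkene path lies 7.2 kcal/mol above that of the E-alkene path. The E-alkene path is favoured over the Z-alkene path, of the paths computed.

B: What sets the two transition states apart? Start with where they stand along the path.

A: By bond order is meant the Wiberg bond order in the IAO basis, by charge the IAO charge, at B3LYP-D3(BJ)/def2-SVP. The transition state is central in both paths. The two paths are about the same in the mean share of their change in bond order that the two breaking bonds have made, the charge on C3, the charge on C1, the charge on O8 and the charge on C7, all at the transition state.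

B: Then take the two breaking bonds one at a time, with the E-alkene path to begin.

A: At the E-alkene transition state, C3-C7 is less advanced than C1-O8.

B: And the Z-alkene path?

A: At the Z-alkene transition state, C1-O8 is further along than C3-C7.

B: Is there one number that puts the two bonds on a single scale?

A: There is, the synchronicity: the synchronicity at the E-alkene transition state, 0.55, is smaller than that at the Z-alkene transition state, 0.62.

B: What about the products on each path?

A: Turning to the two sides of the reaction, the reaction energy in electronic energy between the separate, relaxed molecules of the two sides at ωB97M-V/def2-TZVP//B3LYP-D3(BJ)/def2-SVP in the gas phase on the Z-alkene path, 3.1 kcal/mol, is higher than that on the E-alkene path, -1.3 kcal/mol.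

B: One last check on the barriers, with the method used for the geometries.

A: The barrier in electronic energy above the reactant at its lowest located minimum at B3LYP-D3(BJ)/def2-SVP in the gas phase on the E-alkene path, 30.2 kcal/mol, is lower than that on the Z-alkene path, 36.7 kcal/mol.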